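`CC(C)/[CH:3]=[S+:4]/[O-:8].C[C:6]#[C:1]c1cccnc1`

Five atoms make up the ring in which the bonds change, and they come from two molecules: C3, S4 and O8 from `CC(C)/C=[S+]/[O-]`, C1 and C6 from `CC#Cc1cccnc1`. With labels on the reacting atoms, the step as drawn is `CC(C)/[CH:3]=[S+:4]/[O-:8].C[C:6]#[C:1]c1cccnc1>>CC(C)[C@H:3]1[S:4][O:8][C:1](c2cccnc2)=[C:6]1C`.

The step drawn here, read from left to right, is a 1,3-dipolar cycloaddition of a sulfine (a thiocarbonyl oxide) to an alkyne.

Take the left-hand partner atom by atom. C3 carries an isopropyl group and one hydrogen and is doubly bonded to S4. S4 carries a formal positive charge and is joined to O8, which carries a formal negative charge. In the right-hand partner, C6 and C1 are joined by a triple bond. C6 carries a methyl group, and C1 carries a pyridine ring.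

On the product side, C3 is bonded to C6 and O8 is bonded to C1, so a five-membered ring closes, running through C3, S4, O8, C1 and C6. Two bonds form: C3-C6 and O8-C1. C3-S4 drops to a single bond. C6-C1 is drawn as a double bond in the product, with the methyl group still on C6 and the pyridine ring still on C1. The drawn product carries no formal charges on S4 and O8. The isopropyl group stays on C3, which now also belongs to the ring.

The drawing leaves the path itself open. To follow that path, the energies need a common footing: barriers are counted from the complex of the two partners; unless something else is named they are given in electronic energy, in the gas phase, at B3LYP-D3(BJ)/def2-SVP. The bonds are followed by length and by bond order, and bond orders are Wiberg bond orders in the IAO basis.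

Where does the transition state lie? The transition state comes at 37% of the stretch of the path in which the bonds change. In the ring at that saddle point, the atoms to look at are the two pairs C3-C6 and O8-C1: at 37% of the stretch of the path in which the bonds change the electronic energy at B3LYP-D3(BJ)/def2-SVP in the gas phase is 20.6 kcal/mol above the complex of the two partners, with C3-C6 at 2.21 Å (bond order 0.35), O8-C1 at 2.24 Å (0.25). Judged by how far the bond changes have come, the transition state is early.

How high is the barrier at this saddle point? For the climb, the calculation gives a barrier of 20.6 kcal/mol in electronic energy above the complex of the two partners at B3LYP-D3(BJ)/def2-SVP in the gas phase. Beside it stands a barrier of 27.6 kcal/mol in electronic energy above the complex of the two partners at ωB97M-V/def2-TZVP//B3LYP-D3(BJ)/def2-SVP in the gas phase.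

Do the bonds change together or one after the other? Along the path the bonds change in one stage. And the two new bonds, taken singly? C3-C6 reaches half of its change at 46% of the stretch of the path in which the bonds change, and O8-C1 reaches half of its change at 59% of that stretch.

What does the ring look like on the other side of the barrier? The same two pairs of atoms stay in view: at 73% of the stretch of the path in which the bonds change the electronic energy at B3LYP-D3(BJ)/def2-SVP in the gas phase is 2.6 kcal/mol below the complex of the two partners, with C3-C6 at 1.75 Å (bond order 0.86), O8-C1 at 1.82 Å (0.71). The point at 73% of that stretch is not the path's end: its energy stands 51.8 kcal/mol above the minimum at the product end of the path. The step has a -54.4 kcal/mol reaction energy in electronic energy between the minima at the two ends of the path at B3LYP-D3(BJ)/def2-SVP in the gas phase. Oxidised sulfur needs a larger basis than def2-SVP. B3LYP-D3(BJ)/def2-SVP puts this step's reaction energy too low: on the same geometries ωB97M-V/def2-TZVP gives -46.6 kcal/mol.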